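On seeing the step `C[C@@H](O)[C@H]1C(=O)N2C(C(=O)O)=C(S[C@H]3C[C@@H](/C=C/c4cc(CO)no4)[N@+:2]([CH2:3][CH:7]=[CH2:8])([O-:9])C3)[C@H](C)[C@H]12>>[C@@H]1(SC2[C@@H]([C@H]3N(C=2C(=O)O)C([C@@H]3[C@H](O)C)=O)C)C[N:2]([C@H](/C=C/c2onc(c2)CO)C1)[O:9][CH2:8][CH:7]=[CH2:3]`, the forecaster reasoned that the oxide oxygen O9 would be a strong nucleophile in the gas phase. This is a [2,3]-sigmatropic shift of an N-allyl amine oxide.

As drawn, N2 belongs to a five-membered ring and bears a formal positive charge, O9 bears a formal negative charge, and the allyl group is attached to N2 through C3. The ring carbon beside N2 bears the alkenyl chain that ends in the isoxazole, and a thioether sulfur on the ring joins it to the bicyclic lactam. In the product N2 is neutral and O9 carries the allyl group through C8. C8-O9 forms and C3-N2 breaks, while C7-C3 becomes double and C8-C7 falls to a single bond.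

The forecaster expected the step to release much energy because charge separation would vanish. It reasoned that a weak, polarised bond from carbon to the cationic nitrogen would be exchanged for a good carbon-oxygen bond. The unsubstituted allyl terminus C8 should be open to attack. The forecaster judged the bicyclic lactam, the thioether and the isoxazole to be spectators. The forecaster argued that the gas phase would spare the oxide any penalty for shedding its surroundings. The forecaster concluded that these effects should ease the barrier. A step so strongly downhill should have an early transition state with both partial bonds long. The forecaster expected C3-N2 to stretch beyond its single-bond length in the reactant; it guessed that C8-O9 would be the longer partial bond.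

Both geometries and energies were produced by the neural network potential OrbMol v2. Barriers start from the minimum on the reactant side, in gas-phase electronic energy.

For the step as a whole, the calculation gives a -9.8 kcal/mol reaction energy from one end of the path to the other. The climb comes out as a 24.9 kcal/mol barrier. The blind forecast of 18.0 kcal/mol for the barrier turned out 6.9 kcal/mol too low. The path was followed from one starting conformer.

GFN2-xTB supplied the bond orders, of Wiberg's kind. The optimised structure shows C8-O9 with a bond order of 0.47 at the saddle and C3-N2 with a bond order of 0.35. The allyl unit appears with C7-C3 with a bond order of 1.49 and C8-C7 with a bond order of 1.39. These bond orders put the transition state later than the forecaster expected.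

For the bond to nitrogen, the computed lengths are C3-N2 at 1.51 Å at the start of the path and C3-N2 at 1.97 Å at the saddle point. The forecast of 1.95 Å for C3-N2 lay 0.02 Å too short.

For the bond to oxygen, the computed lengths are C8-O9 at 1.43 Å in the path's last minimum and C8-O9 at 1.90 Å at the saddle point. The guess of 2.15 Å for C8-O9 turned out 0.25 Å too long. The forecast that C8-O9 would be the longer partial bond did not hold. The potential was built to copy ωB97M-V with def2-TZVPD. The energy of the saddle point was lowered by three tenths of a kcal/mol, a correction fitted to DFT on like steps.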